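Two methyl groups sit on one reacting carbon and an amino group on each of two others in the reaction as drawn: `C[C:3](C)=[CH:1]N.N[CH:4]=[O:6]>>C[C:3]1(C)[C@H:4](N)[O:6][C@H:1]1N`. In this step a carbon-carbon bond forms, a carbon-oxygen bond forms, a carbon-carbon double bond becomes a single bond and a carbon-oxygen double bond becomes a single bond; the steps of its class, steps that start from two molecules, taken from a public data set and computed anew, all share this pattern of bonds between the same elements. Of a structure only the changing bonds, and which of them have an atom in common, decide on membership; 10 non-hydrogen atoms is the largest member's size. The enamine `C[C:3](C)=[CH:1]N` carries the two methyl groups on C3, which is double-bonded to C1, and C1 carries the amino group and one hydrogen. Formamide, `N[CH:4]=[O:6]`, is the other molecule: C4 carries its amino group and one hydrogen and is double-bonded to O6. Between the two molecules, C3-C4 forms and C1-O6 forms, in the same step. C3-C1 drops to a single bond, and C4-O6 drops to a single bond. At the saddle point the reacting atoms C1, C3, C4 and O6 form a ring of four atoms. The product `C[C:3]1(C)[C@H:4](N)[O:6][C@H:1]1N` is new in its four-membered ring, an oxetane of one oxygen and three carbons. C3 now bears its two methyl groups and the ring carbons C1 and C4. C1 and C4 each bear an amino group, a hydrogen and the ring oxygen O6, and each is drawn as a defined stereocentre. Both barriers are electronic energies in the gas phase, counted from the separated molecules, on geometries from B3LYP-D3(BJ)/def2-SVP. Between M06-2X/def2-TZVP and ωB97M-V/def2-TZVP this step's barrier moves by -1.3 kcal/mol: from 43.3 kcal/mol to 42.0 kcal/mol. The 193 steps of its class computed alike show -1.5 kcal/mol in the median for that change, eight of ten between -2.3 kcal/mol and -0.9 kcal/mol: this step lies inside that span. For a next step computed alike expect the barrier at ωB97M-V/def2-TZVP within 0.8 kcal/mol of its barrier at M06-2X/def2-TZVP plus the class's median: the sum lay that near in eight of ten or more of the steps counted. With nothing added this step's barriers at M06-2X/def2-TZVP and at ωB97M-V/def2-TZVP lie 1.3 kcal/mol apart; once the median is added the distance is 0.2 kcal/mol (the sum: 41.8 kcal/mol): within the allowance. This step belongs to the 193 steps counted.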